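`FC(F)(F)[C:9]([CH:4]=[CH2:3])=[CH2:7].Fc1c(F)c(F)c(C[CH:1]=[O:6])c(F)c1F`

The bonds we have to make are C3-C1 and C7-O6, and the whole step goes on the board like this: `FC(F)(F)[C:9]([CH:4]=[CH2:3])=[CH2:7].Fc1c(F)c(F)c(C[CH:1]=[O:6])c(F)c1F>>Fc1c(F)c(F)c(C[C@@H:1]2[CH2:3][CH:4]=[C:9](C(F)(F)F)[CH2:7][O:6]2)c(F)c1F`. Let us read it from the left. C3 is the methylene end next to C4, and C7 is the methylene end on C9, the carbon that carries the trifluoromethyl group. C1 is the aldehyde carbon, with O6 on it, and a methylene links C1 to the pentafluorophenyl ring. No bond breaks outright. C1-O6 drops to a single bond, C3-C4 drops to a single bond, C9-C7 drops to a single bond, and C4-C9 rises to a double bond. C1, C3, C4, C9, C7 and O6 then make up the six-membered ring of the product.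

As drawn, from left to right, this step is a hetero-Diels-Alder reaction of a diene with a heterodienophile.

Between the two sides lies a saddle point, where the reacting atoms form a ring of six atoms and the shape is endo. That saddle point and the minima on both sides are optimised at B3LYP-D3(BJ)/def2-SVP, and each other level we look at is a single point on those structures. How high is this saddle point? What does a change of level do to that height, and do both changes go the same way?

The level is B3LYP-D3(BJ)/def2-SVP in the gas phase, the energies are given in electronic energy and a barrier is counted from the separated molecules, unless something else is named.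

Our first single point uses ωB97X-D/6-311+G(d,p), and in the calculation with B3LYP-D3(BJ)/def2-SVP as the reference, ωB97X-D/6-311+G(d,p)//B3LYP-D3(BJ)/def2-SVP gives a barrier, counted from the separated molecules, that is 7.3 kcal/mol higher, in electronic energy in the gas phase. The second single point uses ωB97X-D/def2-TZVP, and on those structures with B3LYP-D3(BJ)/def2-SVP as the reference, ωB97X-D/def2-TZVP//B3LYP-D3(BJ)/def2-SVP gives a barrier, counted from the separated molecules, that is 9.8 kcal/mol higher, in electronic energy in the gas phase.

Now we write the barriers themselves on the board, level by level. In the calculation, one set of structures, the saddle point and the minima on both sides as optimised at B3LYP-D3(BJ)/def2-SVP, gives a barrier in electronic energy above the separated molecules in the gas phase of 13.4 kcal/mol at B3LYP-D3(BJ)/def2-SVP, 20.7 kcal/mol at ωB97X-D/6-311+G(d,p) and 23.2 kcal/mol at ωB97X-D/def2-TZVP.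

Now the two sides of the step, with the saddle point left aside. What reaction energy does each level give for going from the separated molecules to the product? The optimised minima give a -31.0 kcal/mol reaction energy between the separate, relaxed molecules of the two sides, in electronic energy at B3LYP-D3(BJ)/def2-SVP in the gas phase. The first single point gives a -31.7 kcal/mol reaction energy between the separate, relaxed molecules of the two sides, in electronic energy at ωB97X-D/6-311+G(d,p)//B3LYP-D3(BJ)/def2-SVP in the gas phase. The second gives a -30.6 kcal/mol reaction energy between the separate, relaxed molecules of the two sides, in electronic energy at ωB97X-D/def2-TZVP//B3LYP-D3(BJ)/def2-SVP in the gas phase.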